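`COC[N+:8]([BH-:9](C)C)=[C:5](C)C>>COC[N:8]([B:9](C)C)[CH:5](C)C`
`C[BH-:9](C)[N+:8](C1OCCO1)=[C:5](C)C>>C[B:9](C)[N:8](C1OCCO1)[CH:5](C)C`
Each of the two reactions drawn here, read from left to right, is a hydride shift from boron to carbon in the Lewis adduct of a borane and an imine.

One change separates the two drawings: the group on N8. In the methoxymethyl member, N8 carries a methylene carbon that bears a methoxy group. In the 1,3-dioxolan-2-yl member, N8 carries a carbon of a five-membered ring, and that carbon is bonded to both ring oxygens. Everything else is identical, and one description covers both. Each reactant: N8 has a formal plus charge and a double bond to C5, which bears two methyl groups. N8 also has a single bond to B9, which has a formal minus charge and bears two methyl groups and the hydride H9. The step itself: the B9-H9 bond breaks and the H9-C5 bond forms, and C5-N8 drops to a single bond. The changed group sits on N8, an atom of that former double bond, directly next to both C5 and B9, the two atoms between which H9 shifts. Each product is neutral: N8 has three single bonds, to B9, to C5 and to the changed group. B9 holds N8 and two methyl groups; C5 holds N8, the former H9 and two methyl groups.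

One set of geometries, from B3LYP-D3(BJ)/def2-SVP, serves both levels; the kind of energy and the medium stay the same throughout: electronic energy, in the gas phase; which barrier is the lower is said only for gaps over 1.0 kcal/mol; both members' barriers are counted from the reactant at its lowest located minimum.

The methoxymethyl member comes to a barrier of 25.1 kcal/mol at M06-2X/def2-TZVP, the 1,3-dioxolan-2-yl member to one of 19.2 kcal/mol: the two lie 5.9 kcal/mol apart, and the 1,3-dioxolan-2-yl member has the lower barrier.

The methoxymethyl member's barrier stands at 23.8 kcal/mol and the 1,3-dioxolan-2-yl member's at 18.4 kcal/mol at ωB97M-V/def2-TZVP: the two lie 5.4 kcal/mol apart, and the 1,3-dioxolan-2-yl member has the lower barrier.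

The barriers move by -1.3 kcal/mol for the methoxymethyl member and by -0.8 kcal/mol for the 1,3-dioxolan-2-yl member between M06-2X/def2-TZVP and ωB97M-V/def2-TZVP; taken as the 1,3-dioxolan-2-yl member's barrier less the methoxymethyl member's, the gap is -5.9 kcal/mol at M06-2X/def2-TZVP and -5.4 kcal/mol at ωB97M-V/def2-TZVP, a move of 0.5 kcal/mol.

Over 115 counted pairs, made of 80 reactions of this class, the median size of a barrier's move is 0.5 kcal/mol, that of a gap's move 0.4 kcal/mol; 0.8 kcal/mol or less holds for eight of ten gaps; of the 73 pairs whose gap is called at M06-2X/def2-TZVP, the order is kept at ωB97M-V/def2-TZVP by 70, turned round by none and too close to call for 3; the count holds this pair too.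

Turning to a further pair of the class, the gap at M06-2X/def2-TZVP carries over to ωB97M-V/def2-TZVP as it is, within 0.8 kcal/mol in eight cases of ten; the barriers themselves move somewhat further: 0.5 kcal/mol in the median against 0.4 kcal/mol, less than twice as far; how true either level is lies outside these numbers.

Worked on this pair: a move of 0.5 kcal/mol, within the 0.8 kcal/mol that eight of ten keep; and the order stands: the lower barrier is the 1,3-dioxolan-2-yl member's at M06-2X/def2-TZVP and at ωB97M-V/def2-TZVP.

How often such an estimate holds was counted on some computed cases of the class; for further cases it may hold less often.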